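Two five-membered rings stand side by side here: `O=C1C=C(c2ccccc2)N(c2ccc(Br)cc2)C1=O` and `CC(C)N1C(=O)C(=O)C=C1c1ccccc1`. Each has two adjacent carbonyl groups, a phenyl group on a ring carbon and one further group on the ring nitrogen. Which bonds have to go? The step, as drawn for the 4-bromophenyl member, is `Brc1ccc([N:1]2[C:7](c3ccccc3)=[CH:8][C:4](=[O:2])[C:5]2=[O:9])cc1>>Brc1ccc(/[N:1]=[C:7](\c2ccccc2)[CH:8]=[C:4]=[O:2])cc1.[C-:5]#[O+:9]`. For the isopropyl member it is `CC(C)[N:1]1[C:5](=[O:9])[C:4](=O)[CH:8]=[C:7]1c1ccccc1>>CC(C)/[N:1]=[C:7](\c1ccccc1)[CH:8]=[C:4]=O.[C-:5]#[O+:9]`. N1-C5 breaks and C5-C4 breaks, and C5 leaves with O9 as carbon monoxide. N1-C7 and C4-C8 rise to double bonds in the open chain, C7-C8 drops to a single bond, and C5-O9 rises to a triple bond. What exactly differs? N1 bears a 4-bromophenyl group in one member and an isopropyl group in the other, and C7, next to N1, bears the phenyl group in both. The varied group stands directly on N1, an atom that loses a bond.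

What could a group on N1 do to the barrier? The forecaster reasoned that N1 would act as the electron source, pushing density toward C7 as the carbonyl departed. It reasoned that an isopropyl group would leave the lone pair on nitrogen and would make that push easy. It expected the aryl ring to pull the lone pair into itself, and it expected the bromine to add to that pull. The forecaster concluded that the isopropyl member would have the lower barrier, and it guessed a definite size for the gap.

Unless something else is named, an energy here is an electronic energy at ωB97M-V/def2-TZVP on geometries from B3LYP-D3(BJ)/def2-SVP in the gas phase, and a barrier is counted from the minimum at the reactant end of the path. The blind forecast that the isopropyl member would have the lower barrier does not hold: the barrier in electronic energy above the minimum at the reactant end of the path at ωB97M-V/def2-TZVP//B3LYP-D3(BJ)/def2-SVP in the gas phase for the 4-bromophenyl member, 39.8 kcal/mol, is lower than that for the isopropyl member, 43.2 kcal/mol. As to the margin, the blind forecast of 2.5 kcal/mol for the gap by which the isopropyl member would lie below the other, both barriers taken in electronic energy above the minimum at the reactant end of the path at ωB97M-V/def2-TZVP//B3LYP-D3(BJ)/def2-SVP in the gas phase, came out 5.9 kcal/mol too large. Put as one difference, the barrier in electronic energy above the minimum at the reactant end of the path at ωB97M-V/def2-TZVP//B3LYP-D3(BJ)/def2-SVP in the gas phase of the 4-bromophenyl member lies 3.4 kcal/mol below that of the isopropyl member.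

What happens at the saddle points? By bond order is meant the Wiberg bond order in the IAO basis, at B3LYP-D3(BJ)/def2-SVP. The bonds to ask about are N1-C5 and C5-C4. The two members are about the same in the mean share of their change in bond order that the two breaking bonds have made, the share of its change in bond order that N1-C5 has made, the share of its change in bond order that C5-C4 has made and the synchronicity, all at the transition state. And where on the path does each saddle point sit? The transition state is late in both members.

Where does each path end? The reaction energy in electronic energy between the minima at the two ends of the path at ωB97M-V/def2-TZVP//B3LYP-D3(BJ)/def2-SVP in the gas phase for the 4-bromophenyl member, 24.4 kcal/mol, is lower than that for the isopropyl member, 28.1 kcal/mol.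

A sceptic also asks what the method behind the geometries gives for each member. The 4-bromophenyl member shows a 40.7 kcal/mol barrier in electronic energy above the minimum at the reactant end of the path at B3LYP-D3(BJ)/def2-SVP in the gas phase for the 4-bromophenyl member. The isopropyl member shows a 44.8 kcal/mol barrier in electronic energy above the minimum at the reactant end of the path at B3LYP-D3(BJ)/def2-SVP in the gas phase for the isopropyl member.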